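Let us put the reaction on the board: `C[O:7][C@@H:2](C)[CH2:4][NH2:5]>>C[O:7][CH2:4][C@@H:2](C)[NH2:5]`. At first sight the forecaster reasoned that the two heteroatoms would simply exchange their carbons in one event.

Look at what is drawn. C2 carries the methyl group and the methoxy oxygen O7, and its neighbour C4 is a methylene group carrying the amino nitrogen N5. On the right of the arrow N5 stands on C2 and O7 stands on C4, and nothing has been added or lost. The carbon skeleton stays as drawn, the methyl group remains on C2, and the other methyl group stays on O7. Neither drawn molecule contains a ring. So C2-N5 and C4-O7 form, while C2-O7 and C4-N5 break. At the transition state the reacting atoms make up a ring of four atoms.

The forecaster pictured nitrogen and oxygen each bridging the two carbons in one compact arrangement. It reasoned that each migrating atom would have to break a full bond while only partly forming its new one. It expected no relief from a cation or an ion pair, because no leaving group would depart. It mistook the amino group, normally a good neighbouring group through its lone pair, for an indifferent bridging partner and took the methoxy oxygen for a poor one, so it expected neither to build a strong three-centre contact. The forecaster concluded that two bond reorganisations in one event would be paid for in full in the barrier.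

The forecaster reasoned that reactant and product should be isomers of nearly equal energy. From that balance and a symmetric bridge it inferred that the transition state should lie centrally. For the two bonds at C2 the forecaster expected bridging distances close to each other. The oxygen partner should be slightly the longer of the two, because the carbon-oxygen bond should stretch further in the bridge.

With the forecast on the board, we can open the calculation and take the questions as a colleague would ask them: how high, how long, how far along. Barriers are counted from the minimum at the reactant end of the path; unless something else is named they are given in electronic energy, in the gas phase, at ωB97M-V/def2-TZVP//B3LYP-D3(BJ)/def2-SVP. Our optimised structure has a single imaginary frequency of 618i cm-1, and the path has a single stage.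

How high is the climb? The calculation gives a barrier of 84.9 kcal/mol in electronic energy above the minimum at the reactant end of the path at ωB97M-V/def2-TZVP//B3LYP-D3(BJ)/def2-SVP in the gas phase. The blind forecast of 85.0 kcal/mol for the barrier in electronic energy above the minimum at the reactant end of the path at ωB97M-V/def2-TZVP//B3LYP-D3(BJ)/def2-SVP in the gas phase came out 0.1 kcal/mol too high, which counts as a hit. The overall step comes to a reaction energy of 0.5 kcal/mol in electronic energy between the minima at the two ends of the path at ωB97M-V/def2-TZVP//B3LYP-D3(BJ)/def2-SVP in the gas phase.

Now the geometry, beginning at C2, where one partner goes and another arrives. For the bond to oxygen we read off C2-O7 measuring 1.42 Å at the reactant end of the path and then C2-O7 measuring 2.31 Å at the transition state. The forecast of 1.97 Å for C2-O7 came out 0.34 Å too short. The new bond to nitrogen on the same carbon shows C2-N5 measuring 1.46 Å at the product end of the path and then C2-N5 measuring 1.65 Å at the transition state. The forecast of 1.95 Å for C2-N5 came out 0.30 Å too long. Over at C4 we have C4-N5 measuring 1.46 Å at the reactant end of the path and then C4-N5 measuring 1.61 Å at the transition state. Our remaining bond shows C4-O7 measuring 1.41 Å at the product end of the path, and C4-O7 at the transition state, 2.28 Å, and C2-O7, 2.31 Å, are about the same.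

Lengths give us one view of the saddle point, and we want a second. The charges are IAO charges and the bond orders are of Wiberg's kind, in the IAO basis, at B3LYP-D3(BJ)/def2-SVP. The bond order of C2-N5 at the transition state, 0.70, is larger than that of C4-O7, 0.14, and the bond order of C4-N5 at the transition state, 0.75, is larger than that of C2-O7, 0.12. Nitrogen thus builds a stronger three-centre contact than the forecaster expected. Counted as progress, C2-O7 has made 90% of its change in bond order at the transition state, and C2-N5 has made 68% of its change in bond order. For the two bonds at C4, C4-N5 has made 28% of its change in bond order, and C4-O7 has made 12% of its change in bond order. As for the sequence, along the path C2-O7 changes before C4-N5, and along the path C4-O7 lags behind C2-N5.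

What do the two migrating atoms carry? The calculation assigns a charge of -0.39 e on O7 at the reactant end of the path and then a charge of -0.73 e on O7 at the transition state. The nitrogen partner shows a charge of -0.55 e on N5 at the reactant end of the path and then a charge of -0.39 e on N5 at the transition state. The guess that no leaving group would depart does not hold at the saddle point, which resembles an ion pair with the methoxy group almost detached.

Where, then, does the saddle point stand on the path? The four forming and breaking bonds have made 49% of their change in bond order on average. The blind forecast that the transition state would be central holds: the saddle point is central.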